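`C/[CH:4]=[CH:5]\N[N:8](C)[C:3](=O)O`

At the saddle point the reacting atoms C3, C4, C5 and N8 form a ring of four atoms, and every bond that changes in this step lies within it. The reactant `C/[CH:4]=[CH:5]\N[N:8](C)[C:3](=O)O` carries the carboxyl carbon C3 on the methylated nitrogen N8, and a second nitrogen links N8 to the alkene carbon C5. In the product `C[C@@H:4]([C:3](=O)O)[C@@H:5]1N[N:8]1C` the carboxyl group stands on C4, and N8 has closed a three-membered ring with C5 and the neighbouring nitrogen. Reading the two structures side by side, N8-C3 breaks, C3-C4 forms, N8-C5 forms, and C5-C4 drops to a single bond. The whole step is `C/[CH:4]=[CH:5]\N[N:8](C)[C:3](=O)O>>C[C@@H:4]([C:3](=O)O)[C@@H:5]1N[N:8]1C`.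

The saddle point and the minima on both sides of it were optimised at B3LYP-D3(BJ)/def2-SVP; each other level enters as a single point on those structures. A convention is needed at this point: unless something else is named, an energy here is an electronic energy at B3LYP-D3(BJ)/def2-SVP in the gas phase, and a barrier is counted from the minimum at the reactant end of the path. Two questions are then open. By how much does the barrier of this four-membered rearrangement differ when another level is applied? And how high does it stand at each level?

The shifts come before the absolute values. With the same basis set, going from B3LYP-D3(BJ)/def2-SVP to B3LYP/def2-SVP//B3LYP-D3(BJ)/def2-SVP, in electronic energy in the gas phase, raises the barrier, counted from the minimum at the reactant end of the path, by 1.6 kcal/mol. For the next level in the series, going from B3LYP-D3(BJ)/def2-SVP to M06-2X/def2-TZVP//B3LYP-D3(BJ)/def2-SVP, in electronic energy in the gas phase, lowers the barrier, counted from the minimum at the reactant end of the path, by 1.8 kcal/mol. For the remaining one, going from B3LYP-D3(BJ)/def2-SVP to ωB97M-V/def2-TZVP//B3LYP-D3(BJ)/def2-SVP, in electronic energy in the gas phase, lowers the barrier, counted from the minimum at the reactant end of the path, by 3.0 kcal/mol.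

As for the barriers themselves, keeping the structures of the saddle point and of the minima on both sides as B3LYP-D3(BJ)/def2-SVP gave them, the barrier in electronic energy above the minimum at the reactant end of the path in the gas phase is 77.6 kcal/mol at B3LYP-D3(BJ)/def2-SVP, 79.2 kcal/mol at B3LYP/def2-SVP, 75.8 kcal/mol at M06-2X/def2-TZVP and 74.6 kcal/mol at ωB97M-V/def2-TZVP.

What remains is the energy balance between `C/C=C\NN(C)C(=O)O` and `C[C@@H](C(=O)O)[C@@H]1NN1C`, taken in the same order of levels. The geometry's own level yields a reaction energy in electronic energy between the minima at the two ends of the path at B3LYP-D3(BJ)/def2-SVP in the gas phase that comes to 18.6 kcal/mol. The single points then provide a reaction energy in electronic energy between the minima at the two ends of the path at B3LYP/def2-SVP//B3LYP-D3(BJ)/def2-SVP in the gas phase that comes to 19.3 kcal/mol. Next stands a reaction energy in electronic energy between the minima at the two ends of the path at M06-2X/def2-TZVP//B3LYP-D3(BJ)/def2-SVP in the gas phase that comes to 12.1 kcal/mol. The series closes with a reaction energy in electronic energy between the minima at the two ends of the path at ωB97M-V/def2-TZVP//B3LYP-D3(BJ)/def2-SVP in the gas phase that comes to 11.9 kcal/mol.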